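`C[Si](C)(C)[C:4](=[CH2:2])[CH2:6][Se@@:3](C)=[O:7]>>C[Si](C)(C)[C:4]([CH2:2][O:7][Se:3]C)=[CH2:6]`

`C[Se@@:3]([CH2:6][C:4](c1ncco1)=[CH2:2])=[O:7]>>C[Se:3][O:7][CH2:2][C:4](c1ncco1)=[CH2:6]`

The pair shown is made of two reactions of a single class: each time, from left to right as drawn, a [2,3]-sigmatropic rearrangement of an allylic sulfoxide or selenoxide (the Mislow-Evans type).

The single change between the two structures lies at C4: the trimethylsilyl member carries a trimethylsilyl group there, bonded through silicon, and the oxazol-2-yl member carries an oxazol-2-yl group, bonded through the ring carbon between the ring nitrogen and the ring oxygen. The left-hand side of each reaction is one neutral molecule, a selenoxide. Its Se3 bears a methyl group, a doubly bonded O7 and the methylene C6, and C6 is attached to C4, which ends in the double-bonded methylene C2. The right-hand side is again one neutral molecule: O7 links C2 to Se3, and C6 is the terminal methylene. In both members C2-O7 forms and C6-Se3 breaks. C2-C4 drops to a single bond, C4-C6 rises to a double bond, and Se3-O7 drops to a single bond. On each side the changed group stands on C4, an atom whose two carbon-carbon bonds change. That places it next to C2 and C6, the carbons that take up and give up a bond to a heteroatom, and further off from O7 and Se3.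

Either member's reaction energy is a difference between the reactant and the product, each at its lowest located minimum: right-hand side less left-hand side; neither the kind of energy nor the medium changes: each number is an electronic reaction energy in the gas phase; the four numbers rest on the structures optimised at B3LYP-D3(BJ)/def2-SVP; reaction energies are ranked with their signs, the more negative being the lower, and not ranked at 1.0 kcal/mol or less apart.

For the reaction energy at B3LYP-D3(BJ)/def2-SVP the calculation returns -15.0 kcal/mol for the trimethylsilyl member and -16.6 kcal/mol for the oxazol-2-yl member; the two differ by 1.6 kcal/mol, with the oxazol-2-yl member the lower.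

At B3LYP-D3(BJ)/def2-TZVP the reaction energy of the trimethylsilyl member is -9.7 kcal/mol and that of the oxazol-2-yl member -9.0 kcal/mol: a difference of 0.7 kcal/mol, too close to call.

On paper, the oxazol-2-yl member's reaction forwards and the trimethylsilyl member's backwards add up to an exchange, whose energy is the oxazol-2-yl member's reaction energy less the trimethylsilyl member's.

From B3LYP-D3(BJ)/def2-SVP to B3LYP-D3(BJ)/def2-TZVP, +5.3 kcal/mol is the shift of the trimethylsilyl member's reaction energy and +7.6 kcal/mol that of the oxazol-2-yl member's; that takes the difference from -1.6 kcal/mol to +0.7 kcal/mol: a change of 2.3 kcal/mol.

In this class, where 155 pairs of 130 reactions are counted, a pair's difference changes by a median of 0.5 kcal/mol, against 11.9 kcal/mol for a reaction energy alone, both as sizes; in eight pairs out of ten the change is 1.0 kcal/mol or less; a lower member is named at B3LYP-D3(BJ)/def2-SVP in 103 pairs; at B3LYP-D3(BJ)/def2-TZVP that member stays lower in 83, gives way in 1, and the call is too close in 19; the pairs counted for the class include this pair.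

In the case of one more pair from this class, estimate the difference at B3LYP-D3(BJ)/def2-TZVP by the one at B3LYP-D3(BJ)/def2-SVP; eight times out of ten the two lie within 1.0 kcal/mol; in 83 of the 103 ranked pairs the lower member stays the same; a difference changes by 0.5 kcal/mol in the median, a reaction energy on its own shifts by 11.9 kcal/mol: at least twice as much; whether either level is right in itself, these counts do not say.

Carried over unchanged, this pair's difference would be off by 2.3 kcal/mol, outside the 1.0 kcal/mol allowed; and a ranking is possible at B3LYP-D3(BJ)/def2-SVP (the oxazol-2-yl member lower) but not at B3LYP-D3(BJ)/def2-TZVP.

How often such an estimate holds was counted on some computed cases of the class; for further cases it may hold less often.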